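How high is the barrier for this step? I have no figure yet, only a drawing, and I start there.

`[CuH:3]<-1<-2(<-[P](C)(C)CC[P:5]2(C)C)<-[CH2:4]=[CH:2]1CSc1nsc(n1)NC(Nc1cc(C(F)(F)F)c(cc1)Cl)=S>>[Cu:3]<-1(<-[P:5](C)(CC[P]1(C)C)C)[C@@H:2](CSc1nc(sn1)NC(Nc1ccc(c(C(F)(F)F)c1)Cl)=S)[CH3:4]`

I read the marks first. An arrow marks a ligand atom that lends electrons to the metal, and neighbouring carbons with arrows are held side-on as one unit. What sits on the metal? The ligands on Cu3 at the start include bis(dimethylphosphino)ethane. Both phosphorus atoms, P5 among them, lend to Cu3, and the ethane bridge closes a five-membered ring with the metal. H3 sits on Cu3 as well, and the alkene C2-C4 lies on the metal side-on. C4 is the terminal methylene. C2 carries a tail that ends in an aryl thiourea, with a chlorine and a trifluoromethyl group on the benzene ring.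

Which atoms move? By the drawing, C4-H3 forms while Cu3-H3 and Cu3-C4 break. I give the event its name. The change drawn is an insertion of an alkene into a copper-hydrogen bond that leaves copper on the inner carbon. In the end form C4 is a methyl group, C2 is a stereocentre bearing Cu3, and both phosphorus atoms stay on the metal.

Some questions stay open in the drawing. Which way does the hydrogen add? The direction of addition was fixed by the drawing and not found by the calculation, and the direction that puts Cu3 on C4 is not covered here. Does any other group compete, the thiourea for one? No other reactive group of the molecule was examined. Which spin state do I take? All three points were computed with paired spins, as a singlet.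

Now I need numbers. The source of both geometries and energies is the neural network potential OrbMol v2; OrbMol v2 approximates ωB97M-V/def2-TZVPD, and a small network trained at this level on like steps corrected both geometries and energies.

I take the shape bond by bond. Cu3-H3 moves from 1.59 Å before the step to 1.60 Å in the transition structure. Cu3-C4 moves from 2.14 Å through 2.09 Å at the saddle to 2.85 Å. I turn to the new bond. At the transition state C4-H3 is 1.62 Å, after the step 1.10 Å. C2-C4 moves from 1.36 Å through 1.43 Å at the saddle to 1.53 Å. Then I check the metal's other contacts. Cu3-C2 is 2.00 Å after the step. Cu3-P5 is 2.27 Å in the transition structure and 2.43 Å after the step.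

Now the energies. The zero is the starting form, with gas-phase electronic energy. This step has a 10.9 kcal/mol barrier. The barrier comes from a single initial conformer. Counted from the start, the final form is 12.4 kcal/mol lower. One note stays with me. Zero-point energy is left out of the electronic energies, and a hydrogen moves in this step. That ends my walk. Only this one step of the cycle was computed.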